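In `C/[N:1]=[C:9](\c1ccco1)[O:8][c:7]1ccccc1>>C[N:1]([C:9](c1ccco1)=[O:8])[c:7]1ccccc1`, C7-N1 has to be made and C7-O8 has to be broken. As drawn, from left to right, this step is a Chapman rearrangement. As a synthetic chemist I read the reactant as an aryl imidate. Its central carbon, C9, carries a double bond to N1, a single bond to O8, and a furan ring joined through the ring carbon next to the furan oxygen. O8 links C9 to C7, a carbon of an unsubstituted phenyl ring. N1 carries a methyl group beyond its double bond to C9. Across that double bond the methyl group is drawn on the same side as the furan ring, with O8 opposite. Four atoms react, in the chain C7, O8, C9, N1, whose two ends are unbonded in the reactant. One molecule goes in and one comes out, with no second partner on either side of the arrow.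

The change is a shift of the phenyl group from oxygen to nitrogen, with C7 as the carbon that swaps partners. C7-O8 breaks and C7-N1 forms. O8-C9 rises to a double bond and C9-N1 drops to a single bond. The bonds of the phenyl ring, the furan ring and the methyl group are absent from the list of changes. The product is a tertiary amide: N1 now bears the methyl group, the phenyl ring through C7, and the carbonyl carbon C9, while O8 is the new carbonyl oxygen.

On geometries from B3LYP-D3(BJ)/def2-SVP throughout: electronic energies in the gas phase, with barriers from the reactant at its lowest located minimum. From B3LYP-D3(BJ)/def2-SVP to ωB97M-V/def2-TZVP this step's barrier goes from 40.2 kcal/mol to 40.5 kcal/mol: by +0.3 kcal/mol. Among the 117 steps of its class computed alike the median move is +0.3 kcal/mol; between -0.8 kcal/mol and +1.3 kcal/mol lie eight of ten: this step lies inside that span. A small median move, +0.3 kcal/mol: what counts on a next step of this class computed alike is the allowance, 1.1 kcal/mol around the barrier at B3LYP-D3(BJ)/def2-SVP with the median added: it held in eight of ten or more of these steps. On this step itself 40.2 kcal/mol with the median added gives 40.5 kcal/mol, 0.0 kcal/mol from the 40.5 kcal/mol at ωB97M-V/def2-TZVP: within that allowance; taken as it is, the barrier at B3LYP-D3(BJ)/def2-SVP misses that at ωB97M-V/def2-TZVP by 0.3 kcal/mol; this step is one of the 117 steps counted.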